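Start with the groups that sit next to the metal, and keep the whole step in front of you: `[Rh+2:2]<-1<-2<-3<-4(<-[n:6]5c(ccnc5[NH:7]c5ccc(cc5)S(=O)(=O)N)-c5ccnc[cH:4]5)(<-[cH-]5[cH]4[cH]3[cH]2[cH]15)[O:5]C(C(C)(C)C)=[O:3]>>[Rh+2:2]<-1<-2<-3<-4<-5(<-[O:5]=C([OH:3])C(C)(C)C)(<-[cH]6[cH]1[cH]4[cH]2[cH-]63)[c:4]1cnccc1-c1[n:6]5c(ncc1)[NH:7]c1ccc(cc1)S(N)(=O)=O` At the start Rh2 holds cyclopentadienyl and pivalate. Beside these, a pyrimidine ring lends N6 to Rh2. That ring carries a pyridine ring, whose C4 bears H4, and an amino bridge, whose H7 you will want to follow, leading on to a benzene ring with a sulfonamide at its far end. Energies and structures were computed with the neural network potential OrbMol v2. Which atoms move? In the drawing Rh2-C4 and H4-O3 form while C4-H4 breaks. What happens here is a carbon-hydrogen cleavage at rhodium in which a bound carboxylate takes the hydrogen. Now read the labels on the carboxylate: O5 sits on Rh2 and O3 is its carbonyl oxygen, while in the end drawing the group has become pivalic acid, held through O5. You also see Rh2 holding both C4 and N6 of one ligand there, with the bond between the pyridine and pyrimidine rings completing a chelate.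

What does the drawing leave open? First, what charge does the whole carry? The complex is a singly charged cation, taken without a counterion. Where does the count begin? The start is the form with one arm of the carboxylate free, and the cost of getting there from the chelate is not counted. Does C4 already lie near the metal? At the start C4 is within reach of Rh2, a contact that is not drawn. What about the vibrations of the atoms? Electronic energies contain no zero-point energy, and a hydrogen moves in this step. And what surrounds this step? This is a single step of the cycle, from a complex taken as already formed.

Now walk with me through the three points. Rh2-C4 goes from 2.46 Å in the reactant form to 2.19 Å at the saddle point and to 2.03 Å in the product form. How does the hydrogen travel? In the reactant form C4-H4 is 1.08 Å, at the transition state 1.28 Å, and H4-O3 goes from 1.38 Å at the transition state to 0.98 Å in the product form. What path does it take between its two partners? The angle C4-H4-O3 measures 166° at the saddle point. What happens on the metal side of the carboxylate? Rh2-O5 runs from 2.03 Å in the reactant form to 2.07 Å in the transition structure and to 2.14 Å in the product form. How is the metal framed? The angle O5-Rh2-C4 measures 101° at the saddle point, and at the saddle point the angle N6-Rh2-C4 is 77°, in the product form 79°. Does the amino bridge keep in touch with the carboxylate? In the reactant form H7···O5 is 2.0 Å, at the saddle point 2.1 Å, in the product form 2.4 Å. OrbMol v2 was fitted to ωB97M-V/def2-TZVPD, and a small network trained at that level on similar steps corrected the electronic energies. With that settled, you can turn to the energies. Counting starts at the starting minimum, with gas-phase electronic energy. To reach the transition state, the system must climb a 7.4 kcal/mol barrier. A single initial conformer stands behind the barrier. The second minimum sits 11.9 kcal/mol below the first. From there, the product form faces a return barrier of 19.3 kcal/mol.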